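What can be read off the drawing before any energy is asked for? In `CO[C:2](=[CH2:5])[O:6][CH2:1]/[CH:7]=[CH:8]/NC(C)=O` the carbon C2 bears a methoxy group, the methylene C5 and the oxygen O6. O6 is tied to the methylene C1, which is joined through C7 to C8, and C8 carries the acetamido nitrogen. To reach `CO[C:2]([CH2:5][C@H:8](NC(C)=O)[CH:7]=[CH2:1])=[O:6]`, C5-C8 forms and O6-C1 breaks. C2-O6 rises to a double bond and so does C1-C7, while C5-C2 drops to a single bond, as does C7-C8. The reacting atoms make a ring of six atoms at the transition state, in the boat shape.

How high should the climb be? The forecaster reasoned that the methoxy group on C2 would ease the loosening of O6-C1. It thought that the nitrogen on C8 would help the new bond there. It expected the boat ring to cost extra through eclipsing and poorer orbital alignment than a chair would have. For the reaction energy the forecaster argued that the new ester carbonyl should outweigh the ether bond given up, so that the step should release a good deal of energy.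

What has to be fixed before a number means anything? The convention: barriers are counted from the reactant at its lowest located minimum; unless something else is named they are given in electronic energy, in the gas phase, at ωB97M-V/def2-TZVP//B3LYP-D3(BJ)/def2-SVP. The saddle point then stands at a barrier in electronic energy above the reactant at its lowest located minimum at ωB97M-V/def2-TZVP//B3LYP-D3(BJ)/def2-SVP in the gas phase that comes to 25.2 kcal/mol. On the height of that climb, the blind forecast of 28.0 kcal/mol for the barrier in electronic energy above the reactant at its lowest located minimum at ωB97M-V/def2-TZVP//B3LYP-D3(BJ)/def2-SVP in the gas phase lies 2.8 kcal/mol over the calculated value. The product side lies at a -33.8 kcal/mol reaction energy in electronic energy between the separate, relaxed molecules of the two sides at ωB97M-V/def2-TZVP//B3LYP-D3(BJ)/def2-SVP in the gas phase. The blind forecast of -27.0 kcal/mol for the reaction energy in electronic energy between the separate, relaxed molecules of the two sides at ωB97M-V/def2-TZVP//B3LYP-D3(BJ)/def2-SVP in the gas phase lies 6.8 kcal/mol over the calculated value.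

Does the same saddle point carry one number only? Computed on fixed geometries, with the saddle point and the minima on both sides kept as optimised at B3LYP-D3(BJ)/def2-SVP, the barrier in electronic energy above the reactant at its lowest located minimum in the gas phase comes to 20.0 kcal/mol at B3LYP-D3(BJ)/def2-SVP, 24.3 kcal/mol at ωB97X-D/6-311+G(d,p), 26.7 kcal/mol at ωB97X-D/def2-SVP and 25.2 kcal/mol at ωB97M-V/def2-TZVP. Against the geometry's own level, in electronic energy in the gas phase, the change from B3LYP-D3(BJ)/def2-SVP to ωB97X-D/6-311+G(d,p)//B3LYP-D3(BJ)/def2-SVP raises the barrier, counted from the reactant at its lowest located minimum, by 4.3 kcal/mol. With the other basis, in electronic energy in the gas phase, the change from B3LYP-D3(BJ)/def2-SVP to ωB97X-D/def2-SVP//B3LYP-D3(BJ)/def2-SVP raises the barrier, counted from the reactant at its lowest located minimum, by 6.8 kcal/mol.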